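At the reactant end of the path every bond is still as drawn. Two molecules stand there: the cyclohexadiene `C[C:1]1=[CH:11][CH:9]=[C:2](C2OCCO2)[CH2:12][CH2:6]1` and the alkyne `[CH:3]#[CH:10]`. The ring has six carbons. C1 carries a methyl group, and C2 carries a five-membered ring with two oxygens in it. Two double bonds sit in the ring, C1-C11 and C9-C2, joined through the single bond C11-C9. The other two ring carbons, C12 and C6, are neighbours, and each carries two hydrogens. One on each is named here after its carbon: H12 on C12 and H6 on C6. In the alkyne, C3 and C10 share the triple bond.

Written out with all labels, the reaction is `C[C:1]1=[CH:11][CH:9]=[C:2](C2OCCO2)[CH2:12][CH2:6]1.[CH:3]#[CH:10]>>C[c:1]1[cH:11][cH:9][c:2](C2OCCO2)[cH:12][cH:6]1.[CH2:3]=[CH2:10]`. As drawn, from left to right, this step is a transfer of two hydrogens from a cyclohexadiene to an alkyne, drawn as one step.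

Four bonds are drawn as changing. H12-C12 and C6-H6 break. H12-C3 and H6-C10 form. So H12 passes from C12 to C3, and H6 passes from C6 to C10. On the right of the arrow the ring is the benzene ring of `C[c:1]1[cH:11][cH:9][c:2](C2OCCO2)[cH:12][cH:6]1`, with its methyl group on C1 and its oxygen ring on C2, and the alkyne has become the alkene `C=C`.

For the numbers on this path, the level is B3LYP-D3(BJ)/def2-SVP in the gas phase, the energies are given in electronic energy and a barrier is counted from the complex of the two partners, unless something else is named. For the bonds, by bond order is meant the Wiberg bond order in the IAO basis.

Now follow H12 and H6 along the path. Where does the transition state lie? The transition state lies at 49% of the stretch of the path in which the bonds change. The two moving hydrogens are the atoms to look at there, H12 and H6: the point at 49% of the stretch of the path in which the bonds change has an electronic energy at B3LYP-D3(BJ)/def2-SVP in the gas phase of 28.0 kcal/mol above the complex of the two partners, with 1.48 Å for H12-C3 (bond order 0.33), 1.52 Å for H6-C10 (0.32), 1.26 Å for H12-C12 (0.59), 1.26 Å for C6-H6 (0.61).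

How high is the barrier of this step? The calculation comes to a barrier of 28.0 kcal/mol at B3LYP-D3(BJ)/def2-SVP in the gas phase, in electronic energy, above the complex of the two partners. Beside it stands a barrier of 36.8 kcal/mol at ωB97M-V/def2-TZVP//B3LYP-D3(BJ)/def2-SVP in the gas phase, in electronic energy, above the complex of the two partners.

How far have the bond changes come at the transition state? Judged by how far the bond changes have come at the transition state, 35% on average (under 40% early, over 60% late), the transition state is early; the per cent of the stretch says where it lies on the way, which is another measure.

Do H12-C3 and H6-C10 change together or one after the other? Along the path H12-C3 and H6-C10 change together. And the two bonds that break, H12-C12 and C6-H6? Along the path H12-C12 and C6-H6 change together. The path runs in one stage.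

Then come C3 and C10, the two carbons that take up H12 and H6: the point at 97% of the stretch of the path in which the bonds change has an electronic energy at B3LYP-D3(BJ)/def2-SVP in the gas phase of 28.4 kcal/mol below the complex of the two partners, with 1.08 Å for H12-C3 (bond order 0.89), 1.09 Å for H6-C10 (0.90), 1.81 Å for H12-C12 (0.05), 1.85 Å for C6-H6 (0.05). The path goes on beyond the point at 97% of that stretch: the energy there is still 22.9 kcal/mol above the minimum at the product end of the path. The step has a reaction energy of -51.3 kcal/mol at B3LYP-D3(BJ)/def2-SVP in the gas phase, in electronic energy, between the minima at the two ends of the path.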